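A: Start from the ring as drawn, `CC1N[C:7](C)([CH3:5])[NH:9][C:4]1=O`. It has five members. C7 carries two methyl groups, one of them C5, and sits between two nitrogens, one of them N9. N9 bears a hydrogen and is bonded to the carbonyl carbon C4, so N9-C4 is an amide bond. C4 in turn is joined to the ring carbon that carries the remaining methyl group.

B: And the product?

A: It is the open chain `[H]/[N:9]=[C:7](\C)NC(C)[C:4](=O)[CH3:5]`. The methyl carbon C5 now sits on C4, which has become a ketone carbon. N9 is doubly bonded to C7 and keeps its hydrogen. So C7-C5 breaks, C5-C4 forms, N9-C4 breaks, and C7-N9 rises to a double bond. The reacting atoms C5, C7, N9 and C4 make a ring of four atoms at the transition state.

B: What would one expect from the structures alone?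

A: The forecaster reasoned that both nitrogens on C7 would ease the release of the methyl group. It reasoned that the methyl group would take its electron pair to C4, with the carbonyl oxygen taking up the charge. The forecaster thought that N9-C4 would have cause to break only once C4 is tetrahedral. C5-C4 was therefore expected to change before N9-C4. The forecaster pictured a flat, charge-separated region after the methyl group has landed, so the path should run in two stages over a single saddle. The transition state was expected to be central, about midway in the methyl transfer. The forecaster judged that a methyl shift through a four-centre arrangement with charge separation would be very costly.

B: Then walk the path. Fix the conventions before any number.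

A: On energies: unless something else is named, an energy here is an electronic energy at B3LYP-D3(BJ)/def2-SVP in the gas phase, and a barrier is counted from the minimum at the reactant end of the path. On bonds: by bond order is meant the Wiberg bond order in the IAO basis, by charge the IAO charge.

B: Where do the three bonds around the methyl group stand on the way up?

A: Look at C5 between its two carbons, and at the amide bond beside it: 24% into the stretch of the path in which the bonds change, the electronic energy at B3LYP-D3(BJ)/def2-SVP in the gas phase stands at 63.3 kcal/mol above the minimum at the reactant end of the path; C5-C4 is 2.47 Å long (bond order 0.04), C7-C5 is 2.16 Å long (0.69), N9-C4 is 1.44 Å long (1.01).

B: How high is the top?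

A: The calculation gives a barrier of 80.8 kcal/mol in electronic energy above the minimum at the reactant end of the path at B3LYP-D3(BJ)/def2-SVP in the gas phase. With the energy taken on the same geometry, the calculation gives a barrier of 84.1 kcal/mol in electronic energy above the minimum at the reactant end of the path at ωB97M-V/def2-TZVP//B3LYP-D3(BJ)/def2-SVP in the gas phase. On the height: the blind forecast of 68.0 kcal/mol for the barrier in electronic energy above the minimum at the reactant end of the path at B3LYP-D3(BJ)/def2-SVP in the gas phase came out 12.8 kcal/mol too low.

B: And where on the path is that top?

A: On the position: the blind forecast that the transition state would be central holds: judged by how far the bond changes have come, the transition state is central.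

B: Next the product end. What remains of the ring there?

A: Look at the same three distances again: 100% into the stretch of the path in which the bonds change, the electronic energy at B3LYP-D3(BJ)/def2-SVP in the gas phase stands at 29.3 kcal/mol above the minimum at the reactant end of the path; C5-C4 is 1.54 Å long (bond order 0.97), C7-C5 is 2.83 Å long (0.00), N9-C4 is 2.21 Å long (0.14).

B: Do the bonds change one after another?

A: For the two breaking bonds the calculation has an answer: along the path C7-C5 changes before N9-C4. On the new bond and the amide bond: the blind forecast that C5-C4 would change before N9-C4 along the path stays open: the calculation does not settle it.

B: And the flat region behind the saddle?

A: On the shape of the path: the forecast that the path would run in two stages does not hold: along the path the bonds change in one stage.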